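Two copies of one molecule, so I start with what sits where. The step as drawn: `CC[C:6](C)=[C:9]=O.CCC(C)=[C:4]=[O:5]>>CC/C(C)=[C:4]1/[C@:6](C)(CC)[C:9](=O)[O:5]1`.

I read the left-hand molecule of the pair first. C6 carries a methyl group and an ethyl group. C6 is double-bonded to C9, and C9 carries an oxygen. The second molecule is the same compound with other labels. Its C4 is the central carbon, double-bonded to O5 on one side. On the other side C4 is double-bonded to a carbon with a methyl group and an ethyl group.

Now the right-hand side. The product as drawn holds a four-membered ring. The atoms of that ring are C4, C6, C9 and O5. C6 now has four carbon neighbours: the methyl carbon, the ethyl carbon, C4 and C9. C9 keeps its oxygen as a carbonyl group and also binds O5. C4 keeps its double bond to the carbon with the methyl and ethyl groups, and that double bond lies outside the ring. No atom carries a formal charge on either side.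

I count neighbours to be sure. C6 goes from three to four. C9 goes from two to three. C4 goes from two to three.

So I commit to the bookkeeping. Two bonds form: C6-C4 and C9-O5. C6-C9 drops to a single bond. C4-O5 drops to a single bond.

The step drawn here, read from left to right, is a [2+2] cycloaddition of two ketenes to a 4-alkylidene beta-lactone (the diketene type).

Now a blind forecast, made from the structures alone. The forecaster reasoned that C4 would be the electrophilic site. It reasoned that C6 would be the nucleophilic site. The forecaster thought the two alkyl groups on C6 would push electron density into its double bond. C6 should therefore attack C4. It expected negative charge to build on O5 and cation-like character to build at C9. The forecaster expected O5 to swing toward C9 only once C6-C4 was largely built. The forecaster assumed a single transition state for the C6-C4 formation. That path should run in two recognizable stages. The forecaster argued that the loss of conjugation in both ketenes would cost energy on the way to the barrier. It expected the transition state near the midpoint of the C6-C4 formation, and it judged that position central.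

I turn to the calculation. The level is B3LYP-D3(BJ)/def2-SVP in the gas phase and the energies are given in electronic energy, unless something else is named; a barrier is counted from the complex of the two partners. By bond order is meant the Wiberg bond order in the IAO basis.

I want the two forming contacts on the way up. I watch the distance between C6 and C4 and the distance between C9 and O5. I take one point on the climb and read both.

At 24% of the stretch of the path in which the bonds change the electronic energy at B3LYP-D3(BJ)/def2-SVP in the gas phase is 24.1 kcal/mol above the complex of the two partners, with C6-C4 at 2.07 Å (bond order 0.31), C9-O5 at 2.62 Å (0.05).

Next question: where is the top of the climb? The transition state lies at 39% of the stretch of the path in which the bonds change.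

How high is that top? The climb comes out as a 27.4 kcal/mol barrier in electronic energy above the complex of the two partners at B3LYP-D3(BJ)/def2-SVP in the gas phase. Beside it stands a 27.4 kcal/mol barrier in electronic energy above the complex of the two partners at ωB97M-V/def2-TZVP//B3LYP-D3(BJ)/def2-SVP in the gas phase. The blind forecast of 29.0 kcal/mol for the barrier in electronic energy above the complex of the two partners at B3LYP-D3(BJ)/def2-SVP in the gas phase was 1.6 kcal/mol too high, which counts as a hit.

For the place of the top, the blind forecast that the transition state would be central does not hold: judged by how far the bond changes have come, the transition state is early. I compare the two forming bonds at that point. At the transition state, C9-O5 is less advanced than C6-C4.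

Do they change together or one after the other? I check each bond in turn. C6-C4 is half changed at 33% of the stretch of the path in which the bonds change, and C9-O5 is half changed at 69% of that stretch. Turning to the sequence, the blind forecast that C6-C4 would change before C9-O5 along the path holds: along the path C9-O5 lags behind C6-C4. The forecast that the path would run in two stages does not hold: along the path the bonds change in one stage.

I go past the top and read the same two distances again.

At 99% of the stretch of the path in which the bonds change the electronic energy at B3LYP-D3(BJ)/def2-SVP in the gas phase is 4.7 kcal/mol below the complex of the two partners, with C6-C4 at 1.52 Å (bond order 0.95), C9-O5 at 1.42 Å (0.93). At 99% of that stretch the path is not yet at its end: the energy there lies 24.4 kcal/mol above the minimum at the product end of the path. The calculation gives a reaction energy of -29.1 kcal/mol in electronic energy between the minima at the two ends of the path at B3LYP-D3(BJ)/def2-SVP in the gas phase.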